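`Clc1ccc(/[CH:9]=[S+:5]/[O-:8])cc1.N#CC[C:2]#[CH:1]`

"If only the group on C2 of the alkyne changes, how high is the barrier for each member, and what else changes along with it?" Good question; let us take it slowly.

Begin with what sits on the reacting atoms as drawn. The partner that stays the same is `[O-:8]/[S+:5]=[CH:9]/c1ccc(Cl)cc1`. Its carbon C9 carries one hydrogen and a chlorophenyl ring, and C9 is double-bonded to S5. That sulfur also carries O8, drawn with the negative charge, while S5 bears the positive one. The other partner is a terminal alkyne: C1 carries only a hydrogen, and C2 carries the group that varies.

Every member runs the same change, which you can follow for the cyanomethyl member in `Clc1ccc(/[CH:9]=[S+:5]/[O-:8])cc1.N#CC[C:2]#[CH:1]>>N#CC[C:2]1=[CH:1][O:8][S:5][C@@H:9]1c1ccc(Cl)cc1`. Two bonds form, C9-C2 and O8-C1. C9-S5 drops to a single bond, and C2-C1 drops to a double bond. The product, `N#CC[C:2]1=[CH:1][O:8][S:5][C@@H:9]1c1ccc(Cl)cc1`, has a ring of five atoms as drawn: C9, S5, O8, C1 and C2. At the transition state the reacting atoms form a ring of five atoms in all four members.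

What differs is the atom attached to C2. In `[CH:1]#[C:2]Cl` and `[CH:1]#[C:2]Br` a halogen stands directly on C2, chlorine in the chloro member and bromine in the bromo member. In `[CH:1]#[C:2]SC` a sulfur stands on C2 and carries a methyl group. In `[CH:1]#[C:2]CC#N` a methylene carbon stands on C2, and the cyano group sits one carbon away from it.

Before any calculation, the forecaster reasoned that a halogen on the triple bond would lower the empty orbital of the alkyne. It expected the bromo member to lie below the chloro member, because bromine should weaken the triple bond more. The forecaster thought that the cyanomethyl group would act on C2 only through a mild inductive pull. It expected this member to lie above both halogen members. The forecaster reasoned that the methylthio group would push lone-pair density into the triple bond. It judged that this member would have the highest barrier.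

Now to the calculation. The level is ωB97M-V/def2-TZVP//B3LYP-D3(BJ)/def2-SVP in the gas phase and the energies are given in electronic energy, unless something else is named; a barrier is counted from the separated molecules. The blind forecast that the barriers would rise in the order the bromo member, the chloro member, the cyanomethyl member and the methylthio member does not hold: in rising order of the barrier in electronic energy above the separated molecules at ωB97M-V/def2-TZVP//B3LYP-D3(BJ)/def2-SVP in the gas phase: the methylthio member, 16.8 kcal/mol, and the cyanomethyl member, 17.4 kcal/mol, about the same; the bromo member, 18.6 kcal/mol; the chloro member, 19.7 kcal/mol. The four members span a range of 2.9 kcal/mol between the lowest and the highest value of the barrier in electronic energy above the separated molecules at ωB97M-V/def2-TZVP//B3LYP-D3(BJ)/def2-SVP in the gas phase in the series.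

Now the reaction energies. In rising order of the reaction energy in electronic energy between the separate, relaxed molecules of the two sides at ωB97M-V/def2-TZVP//B3LYP-D3(BJ)/def2-SVP in the gas phase: the bromo member, -57.0 kcal/mol, and the chloro member, -56.8 kcal/mol, about the same; the cyanomethyl member, -55.4 kcal/mol; the methylthio member, -53.6 kcal/mol. Does the reaction energy go along with the barrier here? Among the four members, in every pair that differs in both, the lower barrier in electronic energy above the separated molecules at ωB97M-V/def2-TZVP//B3LYP-D3(BJ)/def2-SVP in the gas phase goes with the higher reaction energy between the separate, relaxed molecules of the two sides; in one further pair the barrier differs though the reaction energy does not.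

Next comes the length of O8-C1 at the transition state. In rising order of the length of O8-C1 at the transition state: the methylthio member, 2.04 Å, and the cyanomethyl member, 2.05 Å, about the same; the bromo member, 2.09 Å, and the chloro member, 2.10 Å, about the same. Does that distance go along with the barrier? Among the four members, in every pair that differs in both, the lower barrier in electronic energy above the separated molecules at ωB97M-V/def2-TZVP//B3LYP-D3(BJ)/def2-SVP in the gas phase goes with the shorter O8-C1 distance at the transition state; in one further pair the barrier differs though that distance does not.

Two further questions remain, on the other forming bond and on bond orders. The bond orders are of Wiberg's kind, in the IAO basis, at B3LYP-D3(BJ)/def2-SVP. The transition state is early in all four members. For the other forming bond, the optimised structures have C9-C2 at 2.29 Å at the transition state of the cyanomethyl member and C9-C2 at 2.29 Å at the transition state of the chloro member. They also have C9-C2 at 2.32 Å at the transition state of the bromo member and C9-C2 at 2.33 Å at the transition state of the methylthio member.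

For the bond orders themselves, C9-C2 has covered 28% of the way to its product bond order, and O8-C1 has covered 31% of the way to its product bond order. O8-C1 and C9-C2 are about equally far along at the transition state of the methylthio member. In a second member, C9-C2 has covered 29% of the way to its product bond order at the transition state of the chloro member, and O8-C1 has covered 27% of the way to its product bond order. C9-C2 and O8-C1 are about equally far along at the transition state of the chloro member.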